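`[N:3]([c:5]1ccc2[nH]c(-c3c4c(cc(cc4)C#N)[nH]n3)cc2n1)([C:4](=[O:6])[c:1]1ccccc1)[CH3:2]`, compound P, starts at a nitrile on the benzene ring of an indazole. The pyrazole carbon of that indazole bears an azaindole through its pyrrole ring, and the pyridine ring of the azaindole holds N3 at C5, beside the ring nitrogen. N3 carries the methyl carbon C2 and the carbonyl carbon C4, which holds O6 and reaches a phenyl ring through C1.

`[N:11]([CH3:9])([C:8](COc1onc(c1C)C(F)(F)F)=[O:10])[c:7]1c(cccc1C)C`, compound Q, starts at an isoxazole bearing methyl and trifluoromethyl groups. An ether oxygen leads from the isoxazole through a methylene group to the carbonyl carbon C8, which holds O10 and is bonded to N11. N11 carries the methyl carbon C9 and C7, a carbon of a benzene ring with a methyl group at each ortho position.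

The step, each time, is a turn around the carbon-nitrogen bond in an N-aryl amide. In both drawings the amide nitrogen holds a methyl group and an aromatic ring. They part in the groups around that nitrogen and carbonyl: compound P has a pyridine ring on nitrogen and a phenyl ring on carbonyl, whereas compound Q has a dimethylphenyl ring on nitrogen and a methylene chain on carbonyl.

Both energies and geometries are those of OrbMol v2, a neural network potential. The side of O6 of compound P is held by C2 in the first minimum and by C5 in the second minimum. C4-N3 of compound P reads 1.45 Å in the transition state, against 1.38 Å in the first minimum and 1.38 Å in the second minimum. Barriers start from the starting form, as gas-phase electronic energy. The path over the top carries a 10.1 kcal/mol barrier for compound P. One starting conformer of each molecule was followed. The group joined through C4-C1 of compound P turns as well, and the group joined through N3-C5 of compound P turns as well. The second minimum of compound P sits 1.5 kcal/mol above the first. OrbMol v2 imitates ωB97M-V with def2-TZVPD.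

C9 and C7 of compound Q trade places: C9 is on the side of O10 in the first minimum, C7 in the second minimum. At the saddle point C8-N11 of compound Q comes to 1.43 Å; it is 1.35 Å in the first minimum and 1.36 Å in the second minimum. The calculation returns a barrier of 22.2 kcal/mol for compound Q. Each molecule has a single located saddle point here, and more may exist. The second minimum of compound Q sits 3.3 kcal/mol above the first. From compound P to compound Q the barrier goes up by 12.1 kcal/mol. Each amide brings its own ring on nitrogen and its own group on carbonyl. These are different molecules, so a gap in barrier need not come from the axis alone.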